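`CO[c:8]1o[cH:5][cH:6][cH:1]1.C[N:4]=[O:2]`

Two bonds have to be made here, C5-N4 and C8-O2, and as drawn no bond has to be broken outright. The partners are the methoxy-bearing furan `COc1ccco1` and the nitroso compound `CN=O`; with labels the step is `CO[c:8]1o[cH:5][cH:6][cH:1]1.C[N:4]=[O:2]>>CO[C@@:8]12O[C@@H:5]([CH:6]=[CH:1]1)[N:4](C)[O:2]2`. C8 is the ring carbon that carries the methoxy group, and C5 is the ring carbon on the other side of the furan oxygen. N4 carries the methyl group and is double-bonded to O2.

The rest can be read from the drawings. C5-C6 drops to a single bond. C1-C8 drops to a single bond. C6-C1 rises to a double bond, and N4-O2 drops to a single bond. The product `CO[C@:8]12[CH:1]=[CH:6][C@H:5](O1)[N:4](C)[O:2]2` is a bicycle in which the old furan oxygen bridges C5 and C8. At the saddle point the reacting atoms form a ring of six atoms, and the approach is exo.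

The saddle point and the minima on both sides were optimised at B3LYP-D3(BJ)/def2-SVP in the gas phase; every other level is a single point on those structures. What a bench chemist wants to ask is plain. How high is the barrier, and how does that number differ from level to level? Which way does each change of level take it, and by how much?

A word on conventions: unless something else is named, an energy here is an electronic energy at B3LYP-D3(BJ)/def2-SVP in the gas phase, and a barrier is counted from the separated molecules.

The shifts come before the barriers, starting with the same functional in another basis set: set against B3LYP-D3(BJ)/def2-SVP, B3LYP-D3(BJ)/def2-TZVP//B3LYP-D3(BJ)/def2-SVP raises the barrier, counted from the separated molecules, by 3.9 kcal/mol, both in electronic energy in the gas phase. Next in line, set against B3LYP-D3(BJ)/def2-SVP, PBE0-D3(BJ)/def2-SVP//B3LYP-D3(BJ)/def2-SVP lowers the barrier, counted from the separated molecules, by 1.8 kcal/mol, both in electronic energy in the gas phase. For the third of these levels, set against B3LYP-D3(BJ)/def2-SVP, M06-2X/6-31G(d)//B3LYP-D3(BJ)/def2-SVP raises the barrier, counted from the separated molecules, by 2.0 kcal/mol, both in electronic energy in the gas phase. Then come the two range-separated levels. For one of them, set against B3LYP-D3(BJ)/def2-SVP, ωB97X-D/6-311+G(d,p)//B3LYP-D3(BJ)/def2-SVP raises the barrier, counted from the separated molecules, by 5.5 kcal/mol, both in electronic energy in the gas phase. For the other, set against B3LYP-D3(BJ)/def2-SVP, ωB97M-V/def2-TZVP//B3LYP-D3(BJ)/def2-SVP raises the barrier, counted from the separated molecules, by 5.6 kcal/mol, both in electronic energy in the gas phase.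

Now the barriers themselves, in that order of levels. The geometry's own level yields a 9.7 kcal/mol barrier in electronic energy above the separated molecules at B3LYP-D3(BJ)/def2-SVP in the gas phase. The single point in the triple-zeta basis comes out as a 13.6 kcal/mol barrier in electronic energy above the separated molecules at B3LYP-D3(BJ)/def2-TZVP//B3LYP-D3(BJ)/def2-SVP in the gas phase. After that stands a 7.9 kcal/mol barrier in electronic energy above the separated molecules at PBE0-D3(BJ)/def2-SVP//B3LYP-D3(BJ)/def2-SVP in the gas phase. The calculation then has an 11.7 kcal/mol barrier in electronic energy above the separated molecules at M06-2X/6-31G(d)//B3LYP-D3(BJ)/def2-SVP in the gas phase. The list of barriers closes with a 15.2 kcal/mol barrier in electronic energy above the separated molecules at ωB97X-D/6-311+G(d,p)//B3LYP-D3(BJ)/def2-SVP in the gas phase and a 15.3 kcal/mol barrier in electronic energy above the separated molecules at ωB97M-V/def2-TZVP//B3LYP-D3(BJ)/def2-SVP in the gas phase.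

What does the step give back once both new bonds are made? The optimisation level returns a reaction energy of -10.2 kcal/mol in electronic energy between the separate, relaxed molecules of the two sides at B3LYP-D3(BJ)/def2-SVP in the gas phase. Its partner in the other basis set has a reaction energy of -5.3 kcal/mol in electronic energy between the separate, relaxed molecules of the two sides at B3LYP-D3(BJ)/def2-TZVP//B3LYP-D3(BJ)/def2-SVP in the gas phase. Then comes a reaction energy of -16.6 kcal/mol in electronic energy between the separate, relaxed molecules of the two sides at PBE0-D3(BJ)/def2-SVP//B3LYP-D3(BJ)/def2-SVP in the gas phase, and after it a reaction energy of -17.6 kcal/mol in electronic energy between the separate, relaxed molecules of the two sides at M06-2X/6-31G(d)//B3LYP-D3(BJ)/def2-SVP in the gas phase. The remaining two entries are a reaction energy of -10.5 kcal/mol in electronic energy between the separate, relaxed molecules of the two sides at ωB97X-D/6-311+G(d,p)//B3LYP-D3(BJ)/def2-SVP in the gas phase and a reaction energy of -13.8 kcal/mol in electronic energy between the separate, relaxed molecules of the two sides at ωB97M-V/def2-TZVP//B3LYP-D3(BJ)/def2-SVP in the gas phase.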